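Two bonds form between the two molecules of `COC/[CH:5]=[CH:4]/[CH:2]=[CH2:9].C=C[CH:8]=[O:3]>>C=C[C@@H:8]1[C@@H:5](COC)[CH:4]=[CH:2][CH2:9][O:3]1`: C5-C8 forms and C9-O3 forms. One molecule is a butadiene chain that carries a methoxymethyl group at one end; the other is an aldehyde with a vinyl group on its carbonyl carbon. The product as drawn is a six-membered ring holding one oxygen and one double bond. In the calculation, the reactant end of the path is one complex in which the two partners lie side by side.

Atom by atom, the IAO charge, at B3LYP-D3(BJ)/def2-SVP, in e at the reactant end of the path, then at the transition state, then at the product end: C5 -0.14, -0.14, -0.12; C4 -0.14, -0.10, -0.14; C2 -0.12, -0.18, -0.16; C9 -0.28, -0.11, -0.04; C8 0.25, 0.14, 0.09; O3 -0.38, -0.42, -0.40.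

C8 is the carbonyl carbon of the aldehyde, with the vinyl group on one side and the oxygen O3 on the other. For this atom the computed charges say that on the way to the transition state C8 has become more negative by 0.11 e: the largest such shift among the labelled atoms. C9 is the unsubstituted methylene end of the butadiene chain, the carbon that ends up next to the ring oxygen. At that carbon, on the way to the transition state C9 has become more positive by 0.17 e: the largest such shift among the labelled atoms. By the transition state the larger part of the shift in charge on the labelled atoms has taken place.

Again reactant end, transition state, product end of the path: the Wiberg orders (IAO basis, at B3LYP-D3(BJ)/def2-SVP) of the bonds that change: C5-C8 0.00, 0.39, 0.95; C9-O3 0.00, 0.44, 0.97; C4-C2 1.10, 1.45, 1.92; C5-C4 1.84, 1.40, 1.01; C2-C9 1.91, 1.40, 1.02; C8-O3 1.87, 1.39, 0.95.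

The reacting atoms form a ring of six atoms at the exo transition state, and the carbon-oxygen bond C9-O3 is one of its two new links. C9-O3 makes up 53% of the stretching of the two forming bonds in the transition state's imaginary mode (532i cm-1): the largest share. C8 and C9 each sit at the meeting point of a new bond and an old double bond. The Wiberg orders of an atom's own changing bonds, summed at the reactant end of the path, then at the transition state, then at the product end: C8 (C5-C8 and C8-O3): 1.87, 1.78, 1.90, with a value at the transition state that is neither its lowest nor its highest by as much as 0.10; C9 (C9-O3 and C2-C9): 1.91, 1.84, 1.99, with a value at the transition state that is neither its lowest nor its highest by as much as 0.10.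

For the two molecules to close the ring across C5-C8 and C9-O3, the calculation finds a barrier in electronic energy above the separated molecules at ωB97M-V/def2-TZVP//B3LYP-D3(BJ)/def2-SVP in the gas phase that comes to 27.1 kcal/mol.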